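How far along its path does the saddle point of this step lie, and where does that place the step among its like?

On the alkyne `C[C:2]#[C:7]c1cc(F)cc(F)c1` the two reacting carbons are the ends of the triple bond, and they carry different groups: C2 bears a methyl group, and C7 bears a phenyl ring with two fluorine atoms. Those fluorines stand meta to the ring carbon attached to C7, one on each side of the ring, and the two ring positions directly next to that carbon carry hydrogen. The other partner, `[CH2:3]=[S+:4][O-:9]`, is a chain of three heavy atoms. C3 is a methylene end with two hydrogen atoms, S4 stands in the middle with a formal positive charge, and O9 stands at the other end with a formal negative charge. C3-S4 is drawn as a double bond and S4-O9 as a single bond.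

The reaction as drawn is `[CH2:3]=[S+:4][O-:9].C[C:2]#[C:7]c1cc(F)cc(F)c1>>C[C:2]1=[C:7](c2cc(F)cc(F)c2)[O:9][S:4][CH2:3]1`. As drawn, from left to right, this step is a 1,3-dipolar cycloaddition of a sulfine (a thiocarbonyl oxide) to an alkyne.

Two bonds form. C3-C2 joins the methylene end to the alkyne carbon that bears the methyl group, and O9-C7 joins the oxygen to the alkyne carbon that bears the fluorinated ring. C3-S4 drops to a single bond. C2-C7, a triple bond in the alkyne, is a double bond in the product. No bond breaks as drawn: the three heavy atoms of the chain stay connected, and S4-O9 is drawn as a single bond on both sides. The formal charges on S4 and O9 are gone in the product `C[C:2]1=[C:7](c2cc(F)cc(F)c2)[O:9][S:4][CH2:3]1`. There a ring runs from C2 through C7, O9, S4 and C3 and back to C2. The methyl group stays on C2, the fluorinated phenyl ring stays on C7, and C3 keeps its two hydrogen atoms. The sulfur now stands between O9 and C3. The reacting atoms form a ring of five atoms at the saddle point.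

At B3LYP-D3(BJ)/def2-SVP in the gas phase: electronic energies, counted from the complex of the two partners; a bond's progress is the share made of its change in Wiberg bond order between the path's two ends. This step's barrier is 20.1 kcal/mol and its reaction energy -54.0 kcal/mol. At the saddle point C3-C2 measures 2.05 Å (bond order 0.42) and O9-C7 measures 2.55 Å (bond order 0.18). 29%: so far, on the mean, the two forming bonds have come at the saddle point; over 405 steps of the class, computed alike, the median is 30%, and the middle eight tenths run from 28% to 31%: this step lies at the lower edge of that span, within a point of its end. These steps split at their median reaction energy, -57.5 kcal/mol: the more downhill half has its saddle points at a median of 29%, the other half at 30%: within a point of each other: in this class the two halves do not part; this step is of the less downhill half. Three classes computed alike, in the order of their median reaction energies, each with that median and with the median of how far the bonds have come at its saddle points: this step's class, 405 steps: -57.5 kcal/mol, 30%; a propargyl Claisen-type [3,3]-sigmatropic rearrangement to an allene, 120 steps: -24.9 kcal/mol, 38%; a loss of dinitrogen from a 2,5-disubstituted tetrazole to a nitrile imine, 74 steps: +20.4 kcal/mol, 68%. Within 2 points of the median of this step's class: there lie eight of ten or more of its steps, and so much a next step of the class has to allow for. Oxidised sulfur needs a larger basis than def2-SVP. On the same geometries the more reliable ωB97M-V/def2-TZVP gives this step a barrier of 27.4 kcal/mol and a reaction energy of -45.5 kcal/mol. At ωB97M-V/def2-TZVP the median reaction energy for this step's class would be about -50 kcal/mol in place of -57.5 kcal/mol.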